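`C1CCC[C:7](=[O+:5][O-:9])CC1.[OH2:8]`

The bonds C7-O8, O9-H8 and O8-H8 are the ones to be made or broken in `C1CCC[C:7](=[O+:5][O-:9])CC1.[OH2:8]>>C1CCC[C:7]([O:5][OH:9])([OH:8])CC1`; which is which?

The step drawn here, read from left to right, is an addition of the O-H bond of a single water or alcohol molecule across a carbonyl oxide, computed in the gas phase.

On the product side C7-O8 and O9-H8 are new, and O8-H8 is gone. C7-O5 drops to a single bond.

What stands on the left? Two molecules do. One is the carbonyl oxide, built on a ring of seven carbon atoms. The other is water, whose oxygen O8 carries the named hydrogen H8 and one further hydrogen.

Where do the formal charges lie in the drawing? The carbonyl oxide carries a positive charge on O5 and a negative charge on O9, and the molecule as a whole is neutral. Water carries none.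

What stands on the right? One neutral molecule does, and it holds every atom of the two on the left. C7 now bears two oxygen groups. O8 is the oxygen of a hydroxy group. O5 is the inner oxygen of a hydroperoxy group, and its outer oxygen, O9, carries H8.

What has become of the formal charges? O5 and O9 are drawn without any on the product side. C7 has single bonds alone.

A reaction energy here is the product side's energy less the reactant side's, taken between the separate, relaxed molecules of the two sides; energies, geometries and harmonic frequencies alike come from B3LYP-D3(BJ)/def2-SVP, gas phase; throughout this class two molecules become one.

This step's reaction energy: -41.4 kcal/mol in electronic energy, -36.7 kcal/mol with zero-point energy; the correction is +4.7 kcal/mol.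

The correction is a change in zero-point energy, the energy that every vibration keeps even at absolute zero: two molecules end as one, so free motion has turned into further vibrations, and the product side holds more zero-point energy.

Leaving the class aside and counting all 22,029 computed steps in which two molecules become one, none larger than 28 non-hydrogen atoms, the corrections have their median at +4.5 kcal/mol; +3.4 kcal/mol to +5.6 kcal/mol holds four in five; so a step of no known class is estimated by its electronic reaction energy plus 4.5 kcal/mol, with 1.1 kcal/mol as the margin. That margin comes from the classes counted, most of them cycloadditions, and holds less often outside them.

In this one class 95 steps are counted: median correction +3.7 kcal/mol, four fifths of them between +2.9 kcal/mol and +4.9 kcal/mol; this step's own correction lies inside that range.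

For a further step of the class: add 3.7 kcal/mol to its electronic reaction energy to obtain the one with zero-point energy; margin 1.2 kcal/mol, that range's farthest reach from its median; both margins are on the correction between the two kinds of energy, neither on the level's own error.

Worked on this step, the rule by the count of molecules gives -36.9 kcal/mol; computed: -36.7 kcal/mol; 0.2 kcal/mol apart, inside the count's margin of 1.1 kcal/mol.

The class's rule yields -41.4 kcal/mol plus 3.7 kcal/mol, that is -37.7 kcal/mol, and leaves 1.0 kcal/mol to the computed -36.7 kcal/mol: inside the class's margin of 1.2 kcal/mol; of the two the rule by the count of molecules lands nearer.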